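What has to be made and broken in `C/C(CC#N)=[C:6]1\[CH2:9][C:5](=O)[O:4]1>>CC(CC#N)=[C:6]=[CH2:9].O=[C:5]=[O:4]`, and what margin do I keep on a further step of this kind?

Two bonds have to break, C9-C5 and O4-C6, and both of them belong to the ring of the reactant. As drawn, from left to right, this step is a loss of carbon dioxide from a 4-alkylidene beta-lactone to an allene. The reactant `C/C(CC#N)=[C:6]1\[CH2:9][C:5](=O)[O:4]1` is a lactone built on a four-membered ring, and the outer carbon of its exocyclic double bond carries a methyl group and a cyanomethyl group. Within the ring, C6 bears that double bond and is joined to the ring oxygen O4 and to C9. C9 is a methylene carbon with two hydrogens, bonded to the carbonyl carbon C5, and C5 bears the carbonyl oxygen besides O4. Two molecules stand on the product side. One is the allene `[CH2:9]=[C:6]=C(C)CC#N`, in which C6 is the central carbon between C9, a methylene end, and the carbon with the methyl and cyanomethyl groups. C9-C6 rises to a double bond. The other is carbon dioxide, `O=[C:5]=[O:4]`, in which C5 holds O4 and the former carbonyl oxygen. C5-O4 rises to a double bond. No bond joins a pair of atoms that stood unbonded in the reactant.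

One set of geometries, optimised at B3LYP-D3(BJ)/def2-SVP, serves both levels; by reaction energy is meant the difference between the separate, relaxed molecules of the two sides; the comparison is of electronic energies in the gas phase. The reaction energy of this step is 1.4 kcal/mol at B3LYP-D3(BJ)/def2-SVP, -4.7 kcal/mol at B3LYP-D3(BJ)/def2-TZVP; the shift is -6.1 kcal/mol; the reaction energy's sign turns between the two levels. Among the 60 steps counted for this class, the median shift is -6.2 kcal/mol, with eight of ten between -7.3 kcal/mol and -5.8 kcal/mol; among those counted, this step lies inside that span. As to a further step of the class, take 6.2 kcal/mol off the value at B3LYP-D3(BJ)/def2-SVP, and the result estimates its reaction energy at B3LYP-D3(BJ)/def2-TZVP; the margin is 1.1 kcal/mol, that span's farthest reach from its median; the margin is on the shift between the two levels alone, not on how accurate either level is. For this step the rule yields 1.4 kcal/mol less 6.2 kcal/mol, that is -4.8 kcal/mol, against -4.7 kcal/mol at B3LYP-D3(BJ)/def2-TZVP, a gap of 0.1 kcal/mol, inside the margin.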